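What sits on the reacting atoms of `O=[C:7]=[CH:6]C(F)(F)F.C1CO[CH:4]=[CH:2]C1>>O=[C:7]1[C@H:6](C(F)(F)F)[C@@H:4]2OCCC[C@H:2]12`? In `O=[C:7]=[CH:6]C(F)(F)F`, C7 carries a doubly bonded oxygen and a double bond to C6, and C6 bears a hydrogen and a trifluoromethyl group. In `[CH:2]1=[CH:4]OCCC1`, C2 and C4 share a double bond; C4 bears a hydrogen and the ring oxygen, and C2 bears a hydrogen and a ring methylene group.

The step drawn here, read from left to right, is a [2+2] cycloaddition of a ketene with an alkene to a cyclobutanone.

Which molecules stand on the two sides? On the left stand an open-chain ketene and a six-membered ring of five carbons and one oxygen. On the right stands one molecule, `O=C1[C@H]2CCCO[C@H]2[C@H]1C(F)(F)F`, in which a four-membered ring is fused to that six-membered ring.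

Which bonds are new? C6-C4 forms and C7-C2 forms. The four-membered ring consists of C7, C6, C4 and C2, and it shares C2-C4 with the oxygen ring.

Which bonds are gone? As drawn, none is lost outright: C6-C7 drops to a single bond, and C2-C4 drops to a single bond.

How do the reacting atoms end up? C7 is a ketone carbon between C6 and C2. The product is drawn with a defined configuration at C6, C4 and C2.

Electronic energies in the gas phase are used throughout; by reaction energy is meant the difference between the separate, relaxed molecules of the two sides; the two levels differ in how the energy is computed, not in the structures: the geometries are those of B3LYP-D3(BJ)/def2-SVP. This step's reaction energy is -21.2 kcal/mol at M06-2X/def2-TZVP and -24.1 kcal/mol at ωB97M-V/def2-TZVP; that is a shift of -2.9 kcal/mol. In this class, with 85 steps counted, the median shift is -2.9 kcal/mol and eight of ten fall between -3.6 kcal/mol and -2.5 kcal/mol; this step, one of those counted, lies inside that span. As to a further step of the class, its reaction energy at M06-2X/def2-TZVP less 2.9 kcal/mol stands for the one at ωB97M-V/def2-TZVP, give or take 0.7 kcal/mol, that span's farthest reach from its median; the margin is on the shift between the two levels alone, not on how accurate either level is. Worked on this step, -21.2 kcal/mol less 2.9 kcal/mol makes -24.1 kcal/mol: the value at ωB97M-V/def2-TZVP, to the tenth.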